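On seeing `[NH2:1][C:4](=O)CC[CH2:7]O` drawn beside `O=[C:4]1CC[C@@H:7]1O` and `[NH3:1]`, the forecaster thought of a single event in which nothing would come easily. The drawn structures set the task. A primary amide sits at one end of a chain and a carbinol carbon, C7, at the other. C4 is the carbonyl carbon and carries N1, while C7 carries the hydroxyl group and H7. For the products to appear, C4-C7 forms and N1-H7 forms, while C7-H7 breaks and N1-C4 breaks. The carbocycle of the product has four members, with the ketone next to the carbon that bears the hydroxyl group, and N1 departs with H7 as ammonia.

The forecaster reasoned that the lone pair of the amide nitrogen is shared with the carbonyl group and that this stabilisation would have to be given up as the nitrogen departs. It reasoned that the hydroxyl group on C7 should help somewhat by making H7 more hydride-like. The forecaster argued that a hydrogen on carbon would still be a poor donor and that H7 would have to cross a cramped arrangement of the reacting atoms as the chain closes. A very high barrier was therefore expected. The forecaster judged the small-ring ketone plus ammonia to be less stable than the open amide, so the transition state should resemble the products. A late saddle point was expected, in which C7-H7 would be largely broken yet still stretched only part of the way. The forecaster pictured N1-H7 as well along toward its final length but still longer than in ammonia.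

Geometry comes before energy. At the saddle point the reacting atoms C4, C7, H7 and N1 form a ring of four atoms. The hydrogen starts on carbon, with C7-H7 measuring 1.11 Å at the reactant end of the path. The optimised saddle point has C7-H7 measuring 2.36 Å at the transition state. The forecast of 1.45 Å for C7-H7 was 0.91 Å too short. The question then passes to the bond that receives the hydrogen. In the same structure the calculation finds N1-H7 measuring 1.04 Å, to be set against N1-H7 measuring 1.02 Å at the product end of the path. On this distance, the blind forecast of 1.30 Å for N1-H7 at the transition state was 0.26 Å too long.

The two bonds between heavy atoms remain. The amide bond begins with N1-C4 measuring 1.37 Å at the reactant end of the path and shows N1-C4 measuring 1.53 Å at the transition state. The ring closure is described by C4-C7 measuring 2.73 Å, against C4-C7 measuring 1.54 Å at the product end of the path.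

Lengths alone do not tell how far each bond has changed, and a common scale is needed: charges are IAO charges and bond orders are Wiberg bond orders in the IAO basis, at B3LYP-D3(BJ)/def2-SVP. On that scale, C7-H7 has covered 93% of the way to its product bond order at the transition state, and N1-H7 has covered 85% of the way to its product bond order. For the heavy-atom pair, N1-C4 has covered 31% of the way to its product bond order, and C4-C7 has covered 7% of the way to its product bond order. The charges locate the electrons that the hydrogen left. The carbinol carbon goes from C7 with a charge of -0.03 e at the reactant end of the path to C7 with a charge of -0.44 e at the transition state. The migrating hydrogen goes from H7 with a charge of 0.11 e at the reactant end of the path to H7 with a charge of 0.31 e at the transition state. The forecaster's picture of a hydride-like H7 does not hold: by these charges it moves more like a proton. The position of the saddle point along the path depends on all four bonds: on average the four forming and breaking bonds stand at 54% of their change in bond order. The blind forecast that the transition state would be late does not hold: the transition state is central.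

What is left is the height of the saddle point, and a convention is needed for it: barriers are counted from the minimum at the reactant end of the path; unless something else is named they are given in electronic energy, in the gas phase, at M06-2X/def2-TZVP//B3LYP-D3(BJ)/def2-SVP. The products are described by a reaction energy in electronic energy between the minima at the two ends of the path at M06-2X/def2-TZVP//B3LYP-D3(BJ)/def2-SVP in the gas phase that comes to 35.4 kcal/mol. For the climb itself the computation yields a barrier in electronic energy above the minimum at the reactant end of the path at M06-2X/def2-TZVP//B3LYP-D3(BJ)/def2-SVP in the gas phase that comes to 94.3 kcal/mol. As to the height, the blind forecast of 80.0 kcal/mol for the barrier in electronic energy above the minimum at the reactant end of the path at M06-2X/def2-TZVP//B3LYP-D3(BJ)/def2-SVP in the gas phase was 14.3 kcal/mol too low.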